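Which groups sit on or next to the reacting atoms of `CC(=O)[N-:8][N+:2](C)=[CH2:1].CNC(=O)[CH:6]=[CH2:9]>>CNC(=O)[C@@H:6]1[CH2:1][N:2](C)[N:8](C(C)=O)[CH2:9]1`?

As drawn, from left to right, this step is a 1,3-dipolar cycloaddition of an azomethine imine to an alkene.

What does the azomethine imine `[CH2:1]=[N+:2](C)[N-:8]C(C)=O` bring? Its reacting ends are C1 and N8, joined through N2 in a chain of three atoms. C1 is a methylene end, double-bonded to N2. N2 carries a methyl group and the formal positive charge. N8 carries an acetyl group and the formal negative charge.

What does the alkene `[CH2:9]=[CH:6]C(=O)NC` bring? Its reacting atoms are C6 and C9, joined by the double bond. C6 carries a methylcarbamoyl group and one hydrogen. C9 is a methylene end.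

What is new on the product side? C1-C6 is a new bond, and N8-C9 is a new bond.

What is gone? C1-N2 drops to a single bond, and C6-C9 drops to a single bond. The two formal charges on N2 and N8 are gone as well.

What molecule stands on the product side? `CNC(=O)[C@@H:6]1[CH2:1][N:2](C)[N:8](C(C)=O)[CH2:9]1` is one neutral molecule with a five-membered ring, running C6, C1, N2, N8, C9 and back to C6. C6 is a stereocentre, drawn with one configuration.

By reaction energy is meant the difference between the separate, relaxed molecules of the two sides; all energies are electronic energies in the gas phase; one set of geometries, optimised at B3LYP-D3(BJ)/def2-SVP, serves both levels.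

At B3LYP/def2-SVP this step's reaction energy is -37.2 kcal/mol; at B3LYP-D3(BJ)/def2-SVP it is -47.4 kcal/mol: the reaction energy shifts by -10.2 kcal/mol.

Within the class, over 238 counted steps, the shift has its median at -8.8 kcal/mol; -10.7 kcal/mol to -7.3 kcal/mol holds eight of ten; this step, one of those counted, lies inside that span.

As to a further step of the class, the class's rule gives that step's reaction energy at B3LYP-D3(BJ)/def2-SVP as the one at B3LYP/def2-SVP less 8.8 kcal/mol, with a margin of 1.9 kcal/mol, that span's farthest reach from its median; that margin is on the change of level alone.

Worked on this step, -37.2 kcal/mol less 8.8 kcal/mol makes -46.0 kcal/mol, against -47.4 kcal/mol at B3LYP-D3(BJ)/def2-SVP; the two values lie 1.4 kcal/mol apart, inside the margin.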